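The 3-nitrophenyl member: `C/[N:3]=[C:7](\c1cccc([N+](=O)[O-])c1)[N:6]=[N+:1]=[N-:4]>>C[n:3]1[c:7](-c2cccc([N+](=O)[O-])c2)[n:6][n:1][n:4]1`. The isobutyl member: `CC(C)C/[C:7](=[N:3]\C)[N:6]=[N+:1]=[N-:4]>>CC(C)C[c:7]1[n:3](C)[n:4][n:1][n:6]1`. The two reactions shown share their class: either one, taken from left to right as drawn, is an azide-tetrazole ring closure.

Same in both members: five reacting atoms, N3, C7, N6, N1 and N4, and the methyl group on N3. On the left-hand side these atoms form an open chain. N3 is doubly bonded to C7, and C7 carries an azide through N6, with N1 as the central azide nitrogen and N4 as the terminal one. N1 has a formal plus charge, N4 a formal minus charge. On the right-hand side the same five atoms make up a tetrazole, a five-membered ring of four nitrogens and one carbon, and those two formal charges are gone. The one new bond is N3-N4, and it closes the ring. No bond is lost: every link of the chain is still there as a ring bond. N3-C7, drawn double on the left, and C7-N6, drawn single there, are drawn alike as ring bonds on the right. N1-N4 is an azide bond on the left and a ring bond on the right.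

The changed group sits on C7. In the 3-nitrophenyl member it is a 3-nitrophenyl ring, joined to C7 through a ring carbon, with the nitro group further off on that ring. In the isobutyl member it is an isobutyl group, joined to C7 through its methylene carbon. C7 is itself an atom whose bonds change, and it is bonded to N3, one end of the new bond. On the right-hand side the group is a substituent on the ring carbon, which is flanked by N3 and N6.

Structures are not part of the comparison: reactants and products are the gas-phase ones in both media; for both members the reaction energy is taken between the reactant and the product, each at its lowest located minimum, right-hand side less left-hand side; lower means more negative or less positive, and a lower member is named only where the two differ by more than 1.0 kcal/mol; neither the kind of energy nor the level changes: each number is an electronic reaction energy at B3LYP-D3(BJ)/def2-SVP. The 3-nitrophenyl member has a reaction energy of -18.1 kcal/mol in the gas phase, the isobutyl member one of -16.6 kcal/mol: a difference of 1.5 kcal/mol, and the 3-nitrophenyl member lies lower. In a conductor-like polarizable continuum model of acetonitrile the 3-nitrophenyl member shows a reaction energy of -23.6 kcal/mol, the isobutyl member one of -23.8 kcal/mol; the two differ by 0.2 kcal/mol: too close to call. Run the isobutyl member's reaction forwards and the 3-nitrophenyl member's backwards, on paper: the energy of that exchange is the isobutyl member's reaction energy less the 3-nitrophenyl member's. As the medium changes, the 3-nitrophenyl member's reaction energy shifts by -5.5 kcal/mol, the isobutyl member's by -7.2 kcal/mol; with its sign, the difference is +1.5 kcal/mol before and -0.2 kcal/mol after the change, 1.7 kcal/mol apart. For 217 pairs from 176 reactions of the class, a reaction energy shifts by 5.8 kcal/mol in the median, a difference by 0.4 kcal/mol (sizes only); eight in ten differences change by 0.7 kcal/mol at most; for the 57 pairs that can be ranked in the gas phase, the ranking in the conductor-like model of acetonitrile is the same in 43, reversed in none and too close to call in 14; this pair is part of that count. For one more pair from the class, carry the difference in the gas phase over unchanged; eight times out of ten the difference in the conductor-like model of acetonitrile lies within 0.7 kcal/mol of that; the ranking is kept in 43 of 57 ranked pairs; for a single reaction energy the median shift is 5.8 kcal/mol, two times the difference's 0.4 kcal/mol or more; the counts compare one setting with the other and give no verdict on the continuum model. For this pair the rule is off by 1.7 kcal/mol, a miss outside the 0.7 kcal/mol that covers eight pairs in ten; and a ranking is possible in the gas phase (the 3-nitrophenyl member lower) but not in the conductor-like model of acetonitrile.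

How often such an estimate holds was counted on some computed cases of the class; for further cases it may hold less often.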